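Swap the ethyl group of `CCc1ccco1` for the acetamido group of `CC(=O)Nc1ccco1`: what happens to the barrier when the ring meets the aldehyde `O=CCc1ccco1`?

The acetamido reaction as drawn is `CC(=O)N[c:9]1o[cH:6][cH:2][cH:8]1.c1coc(C[CH:3]=[O:4])c1>>CC(=O)N[C@@:9]12O[C@@H:6]([CH:2]=[CH:8]1)[O:4][C@@H:3]2Cc1ccco1`, and the ethyl reaction differs from it in the group on C9 alone. Two bonds form, C9-C3 and C6-O4. The changed group therefore stands directly on a reacting atom, one that gains a bond. C6, the other carbon beside the ring oxygen, carries hydrogen in both members. In the product, C3-O4 drops to a single bond and C8-C2 rises to a double bond.

Three things have to be known. Does the change at C9 touch the barrier? Does it touch the way the two new bonds share the work at the saddle point? And does it touch the place where the step ends?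

The barrier comes first, and it needs a convention. Energies are given in electronic energy at ωB97M-V/def2-TZVP//B3LYP-D3(BJ)/def2-SVP in the gas phase and a barrier is counted from the separated molecules, unless something else is named. With that settled, from the ethyl member to the acetamido member the barrier in electronic energy above the separated molecules at ωB97M-V/def2-TZVP//B3LYP-D3(BJ)/def2-SVP in the gas phase goes down by 2.1 kcal/mol, from 23.9 kcal/mol to 21.8 kcal/mol.

A barrier is one number, and the saddle point has two new bonds to account for. Asking how far each has come needs a scale: the bond orders are of Wiberg's kind, in the IAO basis, at B3LYP-D3(BJ)/def2-SVP.

The bond to question is the one at the atom carrying the changed group. Is C9-C3 further along than C6-O4, and is that so in each member? C9-C3 is further along than C6-O4 at the transition state of the ethyl member. Now the acetamido member: at the transition state of the acetamido member, C6-O4 is less advanced than C9-C3.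

Those statements compare bonds within one member. What happens when the members are set side by side, bond by bond, and how evenly do the bonds change in each? The two members are about the same in the mean share of their change in bond order that the two forming bonds have made, the share of its change in bond order that C9-C3 has made, the share of its change in bond order that C6-O4 has made and the synchronicity, all at the transition state.

A sceptic also asks where each saddle point stands on its path. In the calculation, the transition state is central in both members.

Then the end of the step. In `CC(=O)N[C@@:9]12[CH:8]=[CH:2][C@@H:6]([O:4][C@@H:3]1Cc1ccco1)O2`, C6 carries both the former ring oxygen and O4, and C9 is bonded to C3. What does this closure give in energy for each member? The reaction energy in electronic energy between the separate, relaxed molecules of the two sides at ωB97M-V/def2-TZVP//B3LYP-D3(BJ)/def2-SVP in the gas phase for the ethyl member, 0.1 kcal/mol, is higher than that for the acetamido member, -2.3 kcal/mol.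

One question remains: do the two barriers keep their relation at the level used for the geometries? The barrier in electronic energy above the separated molecules at B3LYP-D3(BJ)/def2-SVP in the gas phase for the ethyl member, 21.9 kcal/mol, is higher than that for the acetamido member, 19.8 kcal/mol. Each member's transition state is the exo one; the endo paths are not compared here.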